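Let us begin with the ring of atoms in which the bonds change, six of them at the saddle point of this step: `C[C:9]1=[CH:1]C[CH:4]=[CH:6]1.FC[CH:3]=[O:2]>>C[C:9]1=[CH:6][C@@H:4]2C[C@H:1]1[O:2][C@H:3]2CF`. Around that ring we read C1, C9, C6, C4, C3 and O2. C1, C9, C6 and C4 belong to the five-membered ring of `C[C:9]1=[CH:1]C[CH:4]=[CH:6]1`, where C9 carries the methyl group. C3 and O2 are the carbonyl group of `[O:2]=[CH:3]CF`, and C3 carries the fluoromethyl group. As drawn, from left to right, this step is a hetero-Diels-Alder reaction of a diene with a heterodienophile.

Reading the drawing, we see two bonds form, C4-C3 and C1-O2. C3-O2 drops to a single bond, C4-C6 and C9-C1 each drop to a single bond, and C6-C9 rises to a double bond. The methylene carbon stays between C1 and C4, and `CC1=C[C@@H]2C[C@H]1O[C@H]2CF` is bicyclic.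

The saddle point is exo, and it and the minima on both sides are optimised at B3LYP-D3(BJ)/def2-SVP in the gas phase. Every other level is a single point on those structures. How high does the saddle point stand above the separated molecules? And what does each of the other levels make of these same structures? What follows is electronic energy at B3LYP-D3(BJ)/def2-SVP in the gas phase, with each barrier counted from the separated molecules, wherever nothing else is named.

We take the shifts before the barriers. We start with the level that keeps the basis set of the geometry's own level: in electronic energy in the gas phase, the change from B3LYP-D3(BJ)/def2-SVP to B3LYP/def2-SVP//B3LYP-D3(BJ)/def2-SVP raises the barrier, counted from the separated molecules, by 6.7 kcal/mol. Next we keep the functional of the geometry's own level and change the basis set: in electronic energy in the gas phase, the change from B3LYP-D3(BJ)/def2-SVP to B3LYP-D3(BJ)/6-31G(d)//B3LYP-D3(BJ)/def2-SVP lowers the barrier, counted from the separated molecules, by 1.1 kcal/mol. Then we switch to another functional with a new basis set: in electronic energy in the gas phase, the change from B3LYP-D3(BJ)/def2-SVP to M06-2X/6-311+G(d,p)//B3LYP-D3(BJ)/def2-SVP raises the barrier, counted from the separated molecules, by 3.7 kcal/mol. That same functional on a second basis set comes next: in electronic energy in the gas phase, the change from B3LYP-D3(BJ)/def2-SVP to M06-2X/def2-TZVP//B3LYP-D3(BJ)/def2-SVP raises the barrier, counted from the separated molecules, by 5.2 kcal/mol.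

So what does the saddle point cost at each level? In the calculation, level after level on the same structures (the saddle point and the minima on both sides, from B3LYP-D3(BJ)/def2-SVP), the barrier in electronic energy above the separated molecules in the gas phase reads 13.8 kcal/mol at B3LYP-D3(BJ)/def2-SVP, 20.5 kcal/mol at B3LYP/def2-SVP, 12.7 kcal/mol at B3LYP-D3(BJ)/6-31G(d), 17.5 kcal/mol at M06-2X/6-311+G(d,p) and 19.0 kcal/mol at M06-2X/def2-TZVP.

Now the two ends of the path. For the minima, the calculation gives a reaction energy that comes to -14.1 kcal/mol between the separate, relaxed molecules of the two sides, in electronic energy at B3LYP-D3(BJ)/def2-SVP in the gas phase. Beside it stands a reaction energy that comes to -7.8 kcal/mol between the separate, relaxed molecules of the two sides, in electronic energy at B3LYP/def2-SVP//B3LYP-D3(BJ)/def2-SVP in the gas phase. The change of basis set brings a reaction energy that comes to -14.8 kcal/mol between the separate, relaxed molecules of the two sides, in electronic energy at B3LYP-D3(BJ)/6-31G(d)//B3LYP-D3(BJ)/def2-SVP in the gas phase. Then comes a reaction energy that comes to -15.4 kcal/mol between the separate, relaxed molecules of the two sides, in electronic energy at M06-2X/6-311+G(d,p)//B3LYP-D3(BJ)/def2-SVP in the gas phase. Our list closes with a reaction energy that comes to -14.2 kcal/mol between the separate, relaxed molecules of the two sides, in electronic energy at M06-2X/def2-TZVP//B3LYP-D3(BJ)/def2-SVP in the gas phase.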